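In `c1ccc([S@:7]([CH2:1][CH:4]=[CH2:5])=[O:6])nc1>>c1ccc([S:7][O:6][CH2:5][CH:4]=[CH2:1])nc1` the bond to be made is C5-O6 and the bond to be broken is C1-S7. As drawn, from left to right, this step is a [2,3]-sigmatropic rearrangement of an allylic sulfoxide or selenoxide (the Mislow-Evans type). The reactant `[CH2:5]=[CH:4][CH2:1][S@:7](=[O:6])c1ccccn1` is a sulfoxide whose sulfur, S7, carries three groups: the oxygen O6, drawn with a double bond; an allyl group attached through its methylene carbon C1; and a pyridine ring attached through the ring carbon next to the ring nitrogen. The sulfur is drawn with a defined configuration. The allyl chain runs from C1 through the methine carbon C4 to the terminal methylene carbon C5, and the carbon-carbon double bond of the reactant is C5-C4. O6 is terminal and bonded to S7 alone. Along the chain, three atoms separate O6 from C5: S7, C1 and C4. At the saddle point, S7, O6, C5, C4 and C1 are the ring of five reacting atoms. The pyridine ring, a six-membered ring with one nitrogen, stays attached to S7, and none of its bonds is among those that change. No hydrogen changes its atom. As C1-S7 breaks and C5-O6 forms, S7-O6 drops to a single bond, C5-C4 drops to a single bond, and C4-C1 rises to a double bond. The product `[CH2:1]=[CH:4][CH2:5][O:6][S:7]c1ccccn1` is a sulfenate ester: O6 now bears C5, S7 bears only O6 and the pyridine ring, and C1 is the terminal methylene carbon of the new double bond. Both barriers are electronic energies in the gas phase, counted from the reactant at its lowest located minimum, on geometries from B3LYP-D3(BJ)/def2-SVP. This step's barrier is 12.1 kcal/mol at B3LYP-D3(BJ)/def2-SVP and 18.1 kcal/mol at B3LYP-D3(BJ)/def2-TZVP: it moves by +6.0 kcal/mol. That move has a median of +5.9 kcal/mol in its class (99 steps computed alike) and runs from +2.4 kcal/mol to +7.2 kcal/mol in eight of ten: this step lies inside that span. For a next step of this class computed alike: add the class's median to the barrier at B3LYP-D3(BJ)/def2-SVP and allow for 3.5 kcal/mol: in eight of ten or more of these steps the sum lay that near the barrier at B3LYP-D3(BJ)/def2-TZVP. For this step the sum is 18.0 kcal/mol and the barrier at B3LYP-D3(BJ)/def2-TZVP 18.1 kcal/mol: 0.1 kcal/mol apart, within the allowance; taken as it is, the barrier at B3LYP-D3(BJ)/def2-SVP misses that at B3LYP-D3(BJ)/def2-TZVP by 6.0 kcal/mol; this step is one of the 99 steps counted.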